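Two new bonds have to be made in `Cl[C:2]#[N+:1][O-:3].C[C:9](C)=[N:5]CC#N>>C[C:9]1(C)[O:3][N:1]=[C:2](Cl)[N:5]1CC#N`: C2-N5 and O3-C9. The step drawn here, read from left to right, is a 1,3-dipolar cycloaddition of a nitrile oxide to an imine. The nitrile oxide is `[O-:3][N+:1]#[C:2]Cl`, and its reacting chain runs C2, N1, O3. As drawn, C2 carries a chlorine and is joined to N1 by a triple bond. N1 carries the formal positive charge, and O3, bonded to N1 alone, carries the formal negative charge. The imine is `C[C:9](C)=[N:5]CC#N`, and its double bond joins C9 to N5. C9 carries two methyl groups. N5 carries a methylene carbon, and that carbon carries a cyano group. The chlorine, the two methyl groups and the whole cyanomethyl arm stay in place from one side of the arrow to the other, and the triple bond of the cyano group stays as drawn.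

The work is all at the five atoms in the middle. C2 bonds to N5, and O3 bonds to C9. N5-C9 drops to a single bond. C2-N1, a triple bond on the left of the arrow, is drawn as a double bond on the right. O3 is drawn with a single bond to N1 on both sides. At the saddle point, C2, N1, O3, C9 and N5 form a ring of five atoms.

The product is `C[C:9]1(C)[O:3][N:1]=[C:2](Cl)[N:5]1CC#N`. What is new in it is a five-membered ring that holds one oxygen, two nitrogens and two carbons, and the formal charges of the nitrile oxide are gone. C2 now bears the chlorine, a double bond to N1 and a single bond to N5, and C9 bears its two methyl groups, O3 and N5.

In this class two molecules meet at the saddle point; level, geometries and harmonic frequencies: B3LYP-D3(BJ)/def2-SVP; ideal gases, 298.15 K, 1 atm each; barriers count from the separated molecules. The Gibbs free energy of activation is the electronic barrier plus the changes in zero-point energy and thermal enthalpy, plus the entropy term, which is minus the temperature times the change in entropy. In electronic energy 2.2 kcal/mol, in free energy 16.7 kcal/mol: this reaction's correction comes to +14.5 kcal/mol. Two molecules become one unit at the saddle point, so free motion turns into vibration: the entropy term alone comes to +14.5 kcal/mol. 57 reactions counted for the class: a median correction of +13.4 kcal/mol, four in five between +11.7 kcal/mol and +14.5 kcal/mol; here it lies at the upper end of that range. For a further reaction of the class: its electronic barrier plus 13.4 kcal/mol, margin 1.7 kcal/mol: enough in at least four of five counted reactions. 2.2 kcal/mol plus 13.4 kcal/mol makes 15.6 kcal/mol; computed: 16.7 kcal/mol; the gap, 1.1 kcal/mol, lies inside the margin.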